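The question is which molecules stand on the two sides of this step, and which bonds between its named atoms are new and which are gone. In `CS[C:2](=[S:6])[O:7][C:8](C)(C)[CH2:3]C1OCCO1>>CS[C:2]([SH:6])=[O:7].C[C:8](C)=[CH:3]C1OCCO1`, a methylsulfanyl group and a doubly bonded sulfur, S6, sit on C2, two methyl groups sit on C8, and a dioxolane ring sits on C3. The step drawn here, read from left to right, is a Chugaev elimination.

The reactant, `CS[C:2](=[S:6])[O:7][C:8](C)(C)[CH2:3]C1OCCO1`, is a single molecule in which O7 links C2 to C8. C3 is a methylene carbon that joins C8 to the ring, and H3 is one of its two hydrogens. The dioxolane is a five-membered ring with two oxygen atoms, attached through the carbon between them. The product `CS[C:2](=[O:7])[SH:6]` has C2 bearing the methylsulfanyl group, a double bond to O7 and a single bond to S6, and S6 bears the former H3. The product `C[C:8](C)=[CH:3]C1OCCO1` is an alkene: C8 bears two methyl groups, and C3 bears one hydrogen and the dioxolane ring.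

H3 passes from C3 to S6: H3-S6 forms and H3-C3 breaks. C8-O7 breaks as well. C3-C8 rises to a double bond, O7-C2 rises to a double bond, and C2-S6 drops to a single bond. At the transition state, S6, C2, O7, C8, C3 and H3 form a ring of six atoms.

The comparison is of electronic energies in the gas phase; a reaction energy is the difference between the separate, relaxed molecules of the two sides; the two levels differ in how the energy is computed, not in the structures: the geometries are those of B3LYP-D3(BJ)/def2-SVP. The reaction energy of this step is 15.6 kcal/mol at M06-2X/def2-TZVP, 14.9 kcal/mol at ωB97M-V/def2-TZVP: the reaction energy shifts by -0.7 kcal/mol. For this class (224 counted steps), the shift has a median of -0.8 kcal/mol, eight of ten from -1.3 kcal/mol to -0.3 kcal/mol; among those counted, this step lies inside that span. On a further step of the class, the class's rule gives that step's reaction energy at ωB97M-V/def2-TZVP as the one at M06-2X/def2-TZVP less 0.8 kcal/mol; 0.5 kcal/mol is the margin, as far as that span reaches from the median; the margin tells how well the one level can stand in for the other in this class, not how accurate either is; 0.5 kcal/mol of margin on a median of 0.8 kcal/mol is more than half: what carries to a further step is the direction of the shift more than its size. For this step the rule yields 15.6 kcal/mol less 0.8 kcal/mol, that is 14.8 kcal/mol; at ωB97M-V/def2-TZVP the calculation gives 14.9 kcal/mol; the two values lie 0.1 kcal/mol apart, inside the margin; if the 0.8 kcal/mol is left out, the gap comes to 0.7 kcal/mol.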